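Both reactions start from the same ring, `C[c:8]1[n:7][n:11][cH:6][n:1][n:3]1`, made of four nitrogens and two carbons. Its carbon C8 carries a methyl group and its carbon C6 carries a hydrogen. The partner is a terminal alkene, `[CH2:5]=[CH:4]C1CC1` in one case and `[CH2:5]=[CH:4]C(F)(F)F` in the other. C5 is the methylene end of that alkene, and C4 bears the group that varies: cyclopropyl or trifluoromethyl. C8-C4 and C6-C5 are the two bonds that form, so the change sits directly on an atom that gains a bond.

What should that change do to the barrier? The forecaster reasoned that the ring would be very electron poor and that the filled orbital of the alkene should donate into the empty orbital of the ring. It reasoned that the barrier should fall with an electron-rich alkene and rise with an electron-poor one. The forecaster argued that the cyclopropyl group would donate into the double bond and that the trifluoromethyl group would pull density out of it. The forecaster concluded that the cyclopropyl member would have the lower barrier, and it guessed a definite gap between the two.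

For the energies that follow, the level is ωB97M-V/def2-TZVP//B3LYP-D3(BJ)/def2-SVP in the gas phase and the energies are given in electronic energy, unless something else is named; a barrier is counted from the separated molecules. The blind forecast that the cyclopropyl member would have the lower barrier holds: the barrier in electronic energy above the separated molecules at ωB97M-V/def2-TZVP//B3LYP-D3(BJ)/def2-SVP in the gas phase for the cyclopropyl member, 14.2 kcal/mol, is lower than that for the trifluoromethyl member, 17.2 kcal/mol. The blind forecast of 4.0 kcal/mol for the gap by which the cyclopropyl member would lie below the other, both barriers taken in electronic energy above the separated molecules at ωB97M-V/def2-TZVP//B3LYP-D3(BJ)/def2-SVP in the gas phase, came out 1.0 kcal/mol too large, which counts as a hit.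

What does the exchange on C4 do to the barrier? Going from the cyclopropyl group to the trifluoromethyl group, the barrier in electronic energy above the separated molecules at ωB97M-V/def2-TZVP//B3LYP-D3(BJ)/def2-SVP in the gas phase of the trifluoromethyl member lies 3.0 kcal/mol above that of the cyclopropyl member.

How long is the new bond at C4 at the saddle point? In the optimised structures, C8-C4 at the transition state of the trifluoromethyl member, 2.25 Å, is shorter than that bond at the transition state of the cyclopropyl member, 2.29 Å.

And the new bond at the methylene end? Set side by side within each member, C6-C5 at the transition state of the cyclopropyl member, 2.04 Å, is shorter than C8-C4, 2.29 Å, and C6-C5 at the transition state of the trifluoromethyl member, 2.07 Å, is shorter than C8-C4, 2.25 Å.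

Where does the charge sit? Here charges are IAO charges and bond orders are Wiberg bond orders in the IAO basis, at B3LYP-D3(BJ)/def2-SVP. Across the ring carbons and the bond at the methylene end, the two members are about the same in the C6-C5 distance, the charge on C8 and the charge on C6, all at the transition state. At C4, the carbon with the varied group, the charge on C4 at the transition state of the cyclopropyl member, -0.09 e, is more positive than that at the transition state of the trifluoromethyl member, -0.19 e. At its neighbour C5, the charge on C5 at the transition state of the cyclopropyl member, -0.27 e, is more negative than that at the transition state of the trifluoromethyl member, -0.24 e.

Where on the path do these structures lie? The transition state is early in both members.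

Where does the step end? In the drawn product, N3-N1 and N7-N11 stand as double bonds, and C4-C5 drops to a single bond. For that end point, the reaction energy in electronic energy between the separate, relaxed molecules of the two sides at ωB97M-V/def2-TZVP//B3LYP-D3(BJ)/def2-SVP in the gas phase for the cyclopropyl member, -25.9 kcal/mol, and that for the trifluoromethyl member, -25.1 kcal/mol, are about the same.

Read with the method that gave the geometries, the barrier in electronic energy above the separated molecules at B3LYP-D3(BJ)/def2-SVP in the gas phase for the trifluoromethyl member, 12.3 kcal/mol, is higher than that for the cyclopropyl member, 10.0 kcal/mol.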